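On seeing `Fc1c(F)c(F)c([N:2]=[N+:7]=[N-:6])c(F)c1F.CO[CH:9]=[CH2:8]>>CO[C@H:9]1[N:2](c2c(F)c(F)c(F)c(F)c2F)[N:7]=[N:6][CH2:8]1`, the forecaster pictured a five-membered ring closing through two new nitrogen-carbon bonds. The step drawn here, read from left to right, is a 1,3-dipolar cycloaddition of an azide to an alkene. Partner A is `[N-:6]=[N+:7]=[N:2]c1c(F)c(F)c(F)c(F)c1F`, which bears N2, N6 and N7, and partner B is `[CH2:8]=[CH:9]OC`, which bears C8 and C9. The drawing settles the connections: N2 carries the pentafluorophenyl ring, C9 carries the methoxy group, C8 is the methylene end of the alkene, and N6 is the terminal nitrogen of the azide. N2-C9 and N6-C8 are the bonds that form.

What should each substituent do to its partner? The forecaster reasoned that the pentafluorophenyl group would pull density out of the azide and lower its accepting orbital. It reasoned that the methoxy group would push density into the alkene and raise its donating orbital. Donation from the alkene into the azide should then be the main interaction, and the forecaster expected that to lower the barrier.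

Which end of the azide should meet which carbon? The forecaster reasoned that the methoxy group would let C9 bear positive character and leave C8 rich in density. It reasoned that N6 would best accept electrons and that N2 would be the nucleophilic end pairing with C9. N6-C8 should then be the shorter forming bond at the transition state. N2-C9 should stay longer, since the methoxy oxygen would stabilise cationic character developing at C9.

Where on the path should the saddle point fall? The forecaster argued that strongly exothermic ring formation and strong polarisation should push the transition state toward the reactant side. It concluded that the transition state would be early.

What do the distances say? The optimised transition state has an N6-C8 distance of 2.09 Å at the transition state. The forecast of 2.10 Å for N6-C8 proved 0.01 Å too long, which counts as a hit. Across the forming ring stands an N2-C9 distance of 2.26 Å. The forecast of 2.38 Å for N2-C9 proved 0.12 Å too long, which counts as a hit. For scale, the path ends with an N6-C8 distance of 1.48 Å at the product end of the path and an N2-C9 distance of 1.47 Å.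

Energies need a convention: energies are given in electronic energy at ωB97M-V/def2-TZVP//B3LYP-D3(BJ)/def2-SVP in the gas phase and a barrier is counted from the separated molecules, unless something else is named. What do the separated partners offer in their frontier orbitals? The calculation places the HOMO of partner B at -6.3 eV at B3LYP-D3(BJ)/def2-SVP and the LUMO of partner A at -1.8 eV at B3LYP-D3(BJ)/def2-SVP. For the opposite pairing it has the HOMO of partner A at -7.0 eV at B3LYP-D3(BJ)/def2-SVP and the LUMO of partner B at 0.9 eV at B3LYP-D3(BJ)/def2-SVP. The gap from the HOMO of partner A to the LUMO of partner B at B3LYP-D3(BJ)/def2-SVP, 7.8 eV, is larger than the gap from the HOMO of partner B to the LUMO of partner A at B3LYP-D3(BJ)/def2-SVP, 4.6 eV.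

What does it cost to bend the two molecules into the saddle-point shape? Partner A needs 23.4 kcal/mol of electronic energy to distort partner A into its transition-state shape at B3LYP-D3(BJ)/def2-SVP in the gas phase. Partner B needs 6.2 kcal/mol of electronic energy to distort partner B into its transition-state shape at B3LYP-D3(BJ)/def2-SVP in the gas phase. Against these stands an electronic interaction energy of -19.8 kcal/mol between the two distorted partners at the transition state at B3LYP-D3(BJ)/def2-SVP in the gas phase.

Then how high is the barrier? One answer is a 9.7 kcal/mol barrier at B3LYP-D3(BJ)/def2-SVP in the gas phase, in electronic energy, above the separated molecules. The figure to judge by is a 16.7 kcal/mol barrier at ωB97M-V/def2-TZVP//B3LYP-D3(BJ)/def2-SVP in the gas phase, in electronic energy, above the separated molecules. The blind forecast of 15.5 kcal/mol for the barrier in electronic energy above the separated molecules at ωB97M-V/def2-TZVP//B3LYP-D3(BJ)/def2-SVP in the gas phase proved 1.2 kcal/mol too low, which counts as a hit. Past the saddle point comes a -31.8 kcal/mol reaction energy at ωB97M-V/def2-TZVP//B3LYP-D3(BJ)/def2-SVP in the gas phase, in electronic energy, between the separate, relaxed molecules of the two sides.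

How far have the bonds come at that point? That question needs a second measure, and here charges are IAO charges and bond orders are Wiberg bond orders in the IAO basis, at B3LYP-D3(BJ)/def2-SVP. Charge has moved between the molecules: partner B has given up 0.19 e of charge at the transition state, and partner A has taken up 0.19 e of charge at the transition state. The bonds already present in the partners stand at a bond order of 2.09 for N6-N7 at the transition state, a bond order of 1.47 for C9-C8 and a bond order of 1.34 for N2-N7. The new bonds show a bond order of 0.40 for N6-C8 and a bond order of 0.23 for N2-C9. The structure as a whole has a synchronicity of 0.76 at the transition state. Along the path the bonds change in one stage. N6-C8 has covered 40% of the way to its product bond order at the transition state, and N2-C9 has covered 24% of the way to its product bond order. The two forming bonds have made 32% of their change in bond order on average. The blind forecast that the transition state would be early holds: the transition state is early.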